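Here is today's case, as bare structures, so take a moment with it before you read on: `CC[CH:3]=[N+:2]=[N-:6].c1coc([C:1]#[CH:5])c1>>CC[C@@H:3]1[N:2]=[N:6][CH:5]=[C:1]1c1ccco1`.

On seeing them the forecaster reasoned that C3 would be the nucleophilic end of the dipole and N6 its electrophilic end. What do you have on the board? The step drawn here, read from left to right, is a 1,3-dipolar cycloaddition of a diazo compound to an alkyne. Partner A is `CC[CH:3]=[N+:2]=[N-:6]`, which bears N2, C3 and N6, and partner B is `[CH:5]#[C:1]c1ccco1`, which bears C1 and C5.

Now read the drawing atom by atom. C3 carries the ethyl group and a hydrogen, C1 carries the furyl ring, and C5 carries a hydrogen. Two bonds form, C3-C1 and N6-C5. C3-N2 drops to a single bond. Count round the product ring and you meet C3, N2, N6, C5 and C1, five atoms in all. In the drawn product N2 and N6 share a double bond, and so do C1 and C5.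

How high should the climb be? The forecaster judged the alkyne to be only weakly activated, since the furyl ring conjugates with the triple bond. It reasoned that the ethyl group would slightly raise the donor character of the dipole. It also reasoned that the furyl group would offer some stabilisation of the developing bond at C1. The forecaster expected the loss of alkyne linearity to cost energy.

And the two new bonds? The forecaster reasoned that C3-C1 should be the more advanced, because it joins the nucleophilic end of the dipole to what the forecaster took for the more polarisable alkyne carbon (probably a mistake, since in an aryl alkyne that is usually the terminal carbon, here C5), while N6-C5 should lag. Where on the path should the transition state stand? The forecaster argued that so strongly exothermic a step should come early, with long forming bonds.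

Now you can turn to the calculation. Before you read any energy, fix the convention: the level is ωB97M-V/def2-TZVP//B3LYP-D3(BJ)/def2-SVP in the gas phase, the energies are given in electronic energy and a barrier is counted from the separated molecules, unless something else is named. Start with the two ends of the path, for which the calculation gives a reaction energy of -61.8 kcal/mol at ωB97M-V/def2-TZVP//B3LYP-D3(BJ)/def2-SVP in the gas phase, in electronic energy, between the separate, relaxed molecules of the two sides.

And the climb between them? Two figures come out. One is an 8.1 kcal/mol barrier at B3LYP-D3(BJ)/def2-SVP in the gas phase, in electronic energy, above the separated molecules. The other is an 11.5 kcal/mol barrier at ωB97M-V/def2-TZVP//B3LYP-D3(BJ)/def2-SVP in the gas phase, in electronic energy, above the separated molecules. The blind forecast of 18.0 kcal/mol for the barrier in electronic energy above the separated molecules at ωB97M-V/def2-TZVP//B3LYP-D3(BJ)/def2-SVP in the gas phase proved 6.5 kcal/mol too high.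

What does reaching the saddle point cost each partner? The electronic distortion energy of partner A at B3LYP-D3(BJ)/def2-SVP in the gas phase, 14.2 kcal/mol, is larger than that of partner B, 10.1 kcal/mol. Against that cost stands an electronic interaction energy of -16.3 kcal/mol between the two distorted partners at the transition state at B3LYP-D3(BJ)/def2-SVP in the gas phase. Which orbital pairing should you look at, then? The gap from the HOMO of partner A to the LUMO of partner B at B3LYP-D3(BJ)/def2-SVP, 4.8 eV, and the gap from the HOMO of partner B to the LUMO of partner A at B3LYP-D3(BJ)/def2-SVP, 5.0 eV, are about the same.

Next comes the path itself. Along the path the bonds change in one stage. Look at the saddle point, and take the carbon-carbon contact to begin with. The optimised structure has C3-C1 measuring 2.30 Å at the transition state. The forecast of 2.25 Å for C3-C1 proved 0.05 Å too short, which counts as a hit.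

Turn now to the carbon-nitrogen contact, where you find N6-C5 measuring 2.30 Å. The forecast of 2.45 Å for N6-C5 proved 0.15 Å too long, which counts as a hit. For scale, the finished ring has C3-C1 measuring 1.50 Å at the product end of the path and N6-C5 measuring 1.41 Å.

How far have the bonds come? You need one more convention here: the bond orders are of Wiberg's kind, in the IAO basis and the charges are IAO charges, at B3LYP-D3(BJ)/def2-SVP. The bond order of C3-C1 at the transition state, 0.27, and that of N6-C5, 0.26, are about the same. The bonds already present in the partners stand at C3-N2 with a bond order of 1.33 at the transition state, C1-C5 with a bond order of 2.48 and N2-N6 with a bond order of 2.28.

Has charge moved between the molecules? Partner A has given up 0.14 e of charge at the transition state, and partner B has taken up 0.14 e of charge at the transition state. The saddle point also has a synchronicity of 0.90 at the transition state. On average the two forming bonds stand at 25% of their change in bond order at the transition state.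

Where on the path does all this put the saddle point? The blind forecast that the transition state would be early holds: the transition state is early.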